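Bonds that have to change in `CC[C@@:9]1(C(F)(F)F)[CH2:8][C:3](=O)[O:7]1>>CC[C:9](C(F)(F)F)=[O:7].O=[C:3]=[CH2:8]`: C8-C9 breaks, O7-C3 breaks, C8-C3 rises to a double bond, C9-O7 rises to a double bond. Two bonds break, then, and no pair of atoms gets joined that was not joined already: both double bonds grow out of single bonds drawn in the reactant.

The reactant is a beta-lactone, a four-membered ring. Walking round it: O7 is bonded to the carbonyl carbon C3, C3 to the methylene carbon C8, C8 to the substituted carbon C9, and C9 back to O7. Besides its ring bonds, C9 carries an ethyl group and a trifluoromethyl group, and it is the one stereocentre as drawn. C3 carries the carbonyl oxygen, which stays on C3 from start to finish.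

C8-C9 and O7-C3 share no atom, so the ring comes apart into two pairs of atoms: C9 stays with O7, and C8 stays with C3. The C9 and O7 pair leaves as the ketone `CC[C:9](=[O:7])C(F)(F)F`. There C9 is a carbonyl carbon with the ethyl and trifluoromethyl groups on it, three neighbours in all, and the stereocentre is gone. The C8 and C3 pair leaves as ketene, `[CH2:8]=[C:3]=O`. There C8 keeps its two hydrogens, and C3 has two neighbours, C8 and its oxygen, with a double bond to each. One molecule goes in, two come out, and the ethyl and trifluoromethyl groups change no bond of their own. That much is bookkeeping from the drawings. How high is the pass between the lactone and the two products?

No structure was relaxed in a solvent: each number there rests on single points at the gas-phase geometries and is set against the gas phase; energies are electronic, at B3LYP-D3(BJ)/def2-SVP, the barrier counted from the minimum at the reactant end of the path; 0.5 kcal/mol or less counts as about the same. The calculation gives this cleavage of the lactone ring a barrier of 55.7 kcal/mol in the gas phase. The saddle point in question links the lactone at one end of the path to the ketone and ketene at the other. In the conductor-like model acetonitrile raises the barrier by 1.8 kcal/mol and toluene raises it by 1.0 kcal/mol. In SMD acetonitrile raises the barrier by 2.3 kcal/mol and toluene raises it by 1.2 kcal/mol. For each solvent the two continuum models, the conductor-like one and SMD, give barriers within 0.5 kcal/mol of each other. By charge is meant the IAO charge. The labelled atoms are O7, C3, C8 and C9 of the lactone as drawn; at them C8-C9 and O7-C3 break, and C8-C3 and C9-O7 rise to double bonds. The labelled atoms bear 0.31 e more charge, whatever its sign, at the transition state than at the reactant end of the path. Take 100 steps computed alike whose labelled atoms bear over 0.10 e more charge, signs aside, at the transition state: acetonitrile in the conductor-like model lowers the barrier in 64 of them, leaves it about the same in 20 and raises it in 16; this step is among the 16 with the higher barrier; in SMD acetonitrile raises this step's barrier.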